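Read the drawing before anything else, since the groups tell you where to look: `CS[C:5](=[S:9])[O:8][C@H:4](C)[CH2:1]C(C)C>>CS[C:5]([SH:9])=[O:8].CC(C)/[CH:1]=[CH:4]\C`. C5 carries a methylthio group, the doubly bonded sulfur S9 and the oxygen O8. O8 leads on to C4, which bears a methyl group and one hydrogen. Next door, C1 bears an isopropyl group, and H1 is one of its hydrogens.

The step drawn here, read from left to right, is a Chugaev elimination.

As drawn, H1-S9 forms, H1-C1 breaks and C4-O8 breaks. C1-C4 rises to a double bond, O8-C5 rises to a double bond and C5-S9 drops to a single bond. At the transition state the reacting atoms form a ring of six atoms.

What would a chemist guess from the structures alone? The forecaster reasoned that S9 was a soft, fairly weak base and that the hydrogen transfer would be the harder part. The forecaster reasoned that the secondary carbon C4 would stabilise a partial positive charge modestly. It thought the isopropyl group would help the developing alkene character.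

For the energy of the whole step, the forecaster reasoned that a thiocarbonyl and a carbon-oxygen single bond would give way to a stronger carbonyl and a carbon-carbon pi bond. It expected a large gain from the carbonyl. It expected a cost from trading a carbon-hydrogen bond for a weaker sulfur-hydrogen bond. The forecaster concluded that the step would release energy overall.

Now to the calculation. The level is ωB97M-V/def2-TZVP//B3LYP-D3(BJ)/def2-SVP in the gas phase and the energies are given in electronic energy, unless something else is named; a barrier is counted from the reactant at its lowest located minimum.

The saddle point stands at a barrier of 42.4 kcal/mol in electronic energy above the reactant at its lowest located minimum at ωB97M-V/def2-TZVP//B3LYP-D3(BJ)/def2-SVP in the gas phase. The blind forecast of 33.0 kcal/mol for the barrier in electronic energy above the reactant at its lowest located minimum at ωB97M-V/def2-TZVP//B3LYP-D3(BJ)/def2-SVP in the gas phase lies 9.4 kcal/mol under the calculated value.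

A bench chemist will ask which of several barriers to quote, so take them in turn. The first correction to the bare energy brings a barrier of 38.3 kcal/mol in electronic energy with zero-point energy above the reactant at its lowest located minimum at ωB97M-V/def2-TZVP//B3LYP-D3(BJ)/def2-SVP in the gas phase. Next comes a barrier of 38.4 kcal/mol in enthalpy above the reactant at its lowest located minimum at ωB97M-V/def2-TZVP//B3LYP-D3(BJ)/def2-SVP in the gas phase. The harmonic vibrations then yield a barrier of 38.1 kcal/mol in free energy (harmonic, 1 atm) above the reactant at its lowest located minimum at ωB97M-V/def2-TZVP//B3LYP-D3(BJ)/def2-SVP in the gas phase.

The treatment of low modes after Grimme places each vibration's entropy between that of a harmonic oscillator and that of a free rotor, closer to the rotor the softer the vibration, while zero-point energy and enthalpy stay harmonic. This treatment yields a barrier of 38.2 kcal/mol in free energy (low modes after Grimme, 1 atm) above the reactant at its lowest located minimum at ωB97M-V/def2-TZVP//B3LYP-D3(BJ)/def2-SVP in the gas phase.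

The standard state is the last thing to change. The calculation arrives at a barrier of 38.2 kcal/mol in free energy (low modes after Grimme, 1 M) above the reactant at its lowest located minimum at ωB97M-V/def2-TZVP//B3LYP-D3(BJ)/def2-SVP in the gas phase. The harmonic counterpart stands at a barrier of 38.1 kcal/mol in free energy (harmonic, 1 M) above the reactant at its lowest located minimum at ωB97M-V/def2-TZVP//B3LYP-D3(BJ)/def2-SVP in the gas phase.

That leaves the question of where the step leads. The path closes with a reaction energy in electronic energy between the minima at the two ends of the path at ωB97M-V/def2-TZVP//B3LYP-D3(BJ)/def2-SVP in the gas phase that comes to 8.4 kcal/mol. The geometry level shows a reaction energy in electronic energy between the minima at the two ends of the path at B3LYP-D3(BJ)/def2-SVP in the gas phase that comes to 7.6 kcal/mol. The products arrive at a reaction energy in electronic energy between the separate, relaxed molecules of the two sides at ωB97M-V/def2-TZVP//B3LYP-D3(BJ)/def2-SVP in the gas phase that comes to 15.5 kcal/mol. The blind forecast of -5.0 kcal/mol for the reaction energy in electronic energy between the separate, relaxed molecules of the two sides at ωB97M-V/def2-TZVP//B3LYP-D3(BJ)/def2-SVP in the gas phase lies 20.5 kcal/mol under the calculated value.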